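In `C[C:4]1=[CH:3][CH2:1][S:10](=O)(=O)[CH2:7][CH:6]=[C:9]1c1ncco1`, sulfur S10 carries two oxygen atoms and stands between two methylene carbons, C1 and C7. The ring of this sulfone has seven members. C1 is attached to C3, which is double-bonded to C4, and C4 bears a methyl group. C7 is attached to C6, which is double-bonded to C9, and C9 bears an oxazole ring through the ring carbon between nitrogen and oxygen. A single bond joins C4 and C9. Written with its labels, the reaction is `C[C:4]1=[CH:3][CH2:1][S:10](=O)(=O)[CH2:7][CH:6]=[C:9]1c1ncco1>>C/[C:4]([CH:3]=[CH2:1])=[C:9](\c1ncco1)[CH:6]=[CH2:7].O=[S:10]=O`. As drawn, from left to right, this step is a cheletropic loss of sulfur dioxide from a 2,7-dihydrothiepine 1,1-dioxide to a hexa-1,3,5-triene whose middle double bond is cis along the chain. In the triene that forms, the chain runs cis through the middle double bond, so the two other groups on that bond, one of them a methyl group, stand cis to each other; whether the bond is labelled E or Z depends only on the priority ranks of its groups.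

Both bonds that break as drawn end at sulfur: C1-S10 and C7-S10 break, and sulfur dioxide leaves. Along the carbon chain, C1-C3, C4-C9 and C6-C7 rise to double bonds, while C3-C4 and C9-C6 drop to single bonds. Three questions stand open. How high is the saddle point of this step? From which starting point is that height counted? How does the height depend on the level of theory and on the medium?

For the energies of this step, barriers are counted from the reactant at its lowest located minimum; unless something else is named they are given in electronic energy, in the gas phase, at ωB97M-V/def2-TZVP//B3LYP-D3(BJ)/def2-SVP. On that count, the calculation arrives at a 40.0 kcal/mol barrier in electronic energy above the reactant at its lowest located minimum at ωB97M-V/def2-TZVP//B3LYP-D3(BJ)/def2-SVP in the gas phase. The path also has a minimum of its own at the reactant end, and this second zero carries a 40.0 kcal/mol barrier in electronic energy above the minimum at the reactant end of the path at ωB97M-V/def2-TZVP//B3LYP-D3(BJ)/def2-SVP in the gas phase.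

The geometries can stay fixed while the energy method changes: on the geometries optimised at B3LYP-D3(BJ)/def2-SVP, the saddle point's and those of the minima on both sides, the barrier in electronic energy above the reactant at its lowest located minimum in the gas phase comes to 22.7 kcal/mol at B3LYP-D3(BJ)/def2-SVP, 25.0 kcal/mol at B3LYP-D3(BJ)/6-31G(d), 33.4 kcal/mol at M06-2X/6-311+G(d,p), 34.9 kcal/mol at M06-2X/6-31G(d) and 40.0 kcal/mol at ωB97M-V/def2-TZVP. Set against the level of the geometries, in electronic energy in the gas phase, the change from B3LYP-D3(BJ)/def2-SVP to B3LYP-D3(BJ)/6-31G(d)//B3LYP-D3(BJ)/def2-SVP raises the barrier, counted from the reactant at its lowest located minimum, by 2.3 kcal/mol. The same comparison continues with another functional: in electronic energy in the gas phase, the change from B3LYP-D3(BJ)/def2-SVP to M06-2X/6-311+G(d,p)//B3LYP-D3(BJ)/def2-SVP raises the barrier, counted from the reactant at its lowest located minimum, by 10.7 kcal/mol. Its smaller basis set gives a comparison of its own: in electronic energy in the gas phase, the change from B3LYP-D3(BJ)/def2-SVP to M06-2X/6-31G(d)//B3LYP-D3(BJ)/def2-SVP raises the barrier, counted from the reactant at its lowest located minimum, by 12.2 kcal/mol.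

The medium is the last thing varied. Going from the gas phase to a conductor-like polarizable continuum model of acetonitrile at B3LYP-D3(BJ)/def2-SVP, in electronic energy, raises the barrier, counted from the reactant at its lowest located minimum, by 1.4 kcal/mol. A second treatment of that solvent follows: going from the gas phase to the SMD (solvation model based on density) continuum model of acetonitrile at B3LYP-D3(BJ)/def2-SVP, in electronic energy, raises the barrier, counted from the reactant at its lowest located minimum, by 1.2 kcal/mol. A second solvent comes next: going from the gas phase to a conductor-like polarizable continuum model of toluene at B3LYP-D3(BJ)/def2-SVP, in electronic energy, moves the barrier, counted from the reactant at its lowest located minimum, by 0.8 kcal/mol, which counts as about the same. A second treatment of this solvent follows as well: going from the gas phase to the SMD (solvation model based on density) continuum model of toluene at B3LYP-D3(BJ)/def2-SVP, in electronic energy, moves the barrier, counted from the reactant at its lowest located minimum, by 0.4 kcal/mol, which counts as about the same.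

Where does the step lead? The step has a reaction energy in electronic energy between the minima at the two ends of the path at B3LYP-D3(BJ)/def2-SVP in the gas phase that comes to 15.7 kcal/mol. The path shows a reaction energy in electronic energy between the minima at the two ends of the path at ωB97M-V/def2-TZVP//B3LYP-D3(BJ)/def2-SVP in the gas phase that comes to 26.2 kcal/mol.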